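In `C[CH:4]=[N+:3]=[N-:2].COc1ccccc1C[C:6]#[CH:8]>>COc1ccccc1C[C:6]1=[CH:8][N:2]=[N:3][C@H:4]1C` two bonds have to be made, C4-C6 and N2-C8, and the drawing shows no bond broken outright.

The step drawn here, read from left to right, is a 1,3-dipolar cycloaddition of a diazo compound to an alkyne.

What else differs between the two sides of the drawing? C4 carries the methyl group and one hydrogen, and it is joined to N3, the middle nitrogen with the formal positive charge. N2 is the terminal nitrogen with the formal negative charge. C6 carries the methylene link to the ring with the methoxy group, and C8 is the terminal alkyne carbon with its hydrogen. C4-N3 drops to a single bond. C6-C8, drawn triple in the reactant, is drawn double in the product. The product has a ring of five atoms, C4, N3, N2, C8 and C6, and C4 is a stereocentre in it.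

Where does the structure of the barrier top come from? The calculation locates the saddle point, and the minima on both sides, at B3LYP-D3(BJ)/def2-SVP, and every other level in this text is a single point on those geometries. At the saddle point the reacting atoms form a ring of five atoms.

How high is the barrier, and how far does the number differ from level to level? The setting, unless another is named: electronic energy, B3LYP-D3(BJ)/def2-SVP, the gas phase, with a barrier measured from the separated molecules. The passage from the two reactants to the saddle point costs a barrier of 10.1 kcal/mol in electronic energy above the separated molecules at B3LYP-D3(BJ)/def2-SVP in the gas phase.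

What do the single points give? The first returns a barrier of 18.9 kcal/mol in electronic energy above the separated molecules at B3LYP/def2-SVP//B3LYP-D3(BJ)/def2-SVP in the gas phase. The second brings a barrier of 12.9 kcal/mol in electronic energy above the separated molecules at B3LYP-D3(BJ)/def2-TZVP//B3LYP-D3(BJ)/def2-SVP in the gas phase. The third comes out with a barrier of 12.8 kcal/mol in electronic energy above the separated molecules at ωB97X-D/def2-SVP//B3LYP-D3(BJ)/def2-SVP in the gas phase. The fourth has a barrier of 13.6 kcal/mol in electronic energy above the separated molecules at ωB97X-D/6-311+G(d,p)//B3LYP-D3(BJ)/def2-SVP in the gas phase. The remaining one gives a barrier of 13.4 kcal/mol in electronic energy above the separated molecules at M06-2X/6-311+G(d,p)//B3LYP-D3(BJ)/def2-SVP in the gas phase.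

What separates the two ends of the path? The calculation has a reaction energy that comes to -58.1 kcal/mol in electronic energy between the separate, relaxed molecules of the two sides at B3LYP-D3(BJ)/def2-SVP in the gas phase. Beside it stands a reaction energy that comes to -50.0 kcal/mol in electronic energy between the separate, relaxed molecules of the two sides at B3LYP/def2-SVP//B3LYP-D3(BJ)/def2-SVP in the gas phase. Next comes a reaction energy that comes to -52.8 kcal/mol in electronic energy between the separate, relaxed molecules of the two sides at B3LYP-D3(BJ)/def2-TZVP//B3LYP-D3(BJ)/def2-SVP in the gas phase. The third single point has a reaction energy that comes to -64.0 kcal/mol in electronic energy between the separate, relaxed molecules of the two sides at ωB97X-D/def2-SVP//B3LYP-D3(BJ)/def2-SVP in the gas phase. The fourth brings a reaction energy that comes to -61.4 kcal/mol in electronic energy between the separate, relaxed molecules of the two sides at ωB97X-D/6-311+G(d,p)//B3LYP-D3(BJ)/def2-SVP in the gas phase. The series closes with a reaction energy that comes to -57.9 kcal/mol in electronic energy between the separate, relaxed molecules of the two sides at M06-2X/6-311+G(d,p)//B3LYP-D3(BJ)/def2-SVP in the gas phase.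

By how much does each barrier stand apart from the one at the level of the geometry? Set against B3LYP-D3(BJ)/def2-SVP, B3LYP/def2-SVP//B3LYP-D3(BJ)/def2-SVP raises the barrier, counted from the separated molecules, by 8.8 kcal/mol; both barriers are in electronic energy in the gas phase. In the same order, set against B3LYP-D3(BJ)/def2-SVP, B3LYP-D3(BJ)/def2-TZVP//B3LYP-D3(BJ)/def2-SVP raises the barrier, counted from the separated molecules, by 2.8 kcal/mol; both barriers are in electronic energy in the gas phase. Next, set against B3LYP-D3(BJ)/def2-SVP, ωB97X-D/def2-SVP//B3LYP-D3(BJ)/def2-SVP raises the barrier, counted from the separated molecules, by 2.7 kcal/mol; both barriers are in electronic energy in the gas phase. Then, set against B3LYP-D3(BJ)/def2-SVP, ωB97X-D/6-311+G(d,p)//B3LYP-D3(BJ)/def2-SVP raises the barrier, counted from the separated molecules, by 3.5 kcal/mol; both barriers are in electronic energy in the gas phase. For the remaining single point, set against B3LYP-D3(BJ)/def2-SVP, M06-2X/6-311+G(d,p)//B3LYP-D3(BJ)/def2-SVP raises the barrier, counted from the separated molecules, by 3.3 kcal/mol; both barriers are in electronic energy in the gas phase.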